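What could the forecaster see, and what not? It had the structures, the bonds that change, the level and the medium, and it had no number from the calculation. The step is this: `COc1ccc(-[n:3]2[n:1][c:5](C)[o:9][c:4]2=O)cc1>>COc1ccc([N-:3][N+:1]#[C:5]C)cc1.O=[C:4]=[O:9]`. The step drawn here, read from left to right, is a loss of carbon dioxide from a 1,3,4-oxadiazol-2(3H)-one to a nitrile imine.

Read off the drawing, the reactant holds a five-membered ring with the atoms N3, N1, C5, O9 and C4 in sequence. N3 carries the methoxyphenyl group, C5 carries the methyl group, and C4 is the carbonyl carbon. Two ring bonds break, C5-O9 and N3-C4, and the ring opens into carbon dioxide and the nitrile imine.

What can be reasoned from that alone? The forecaster reasoned that the conjugated ring would have to pay for its lost delocalization before the new dipole formed. The forecaster thought that the methoxyphenyl group would stabilise negative charge developing on N3 and help the N3-C4 cleavage. It expected the methyl group on C5 to help only weakly, and it concluded that C5-O9 would have to stretch further than N3-C4. The forecaster judged the product pair a high-energy dipole plus a very stable gas, so it expected a late transition state. Both breaking bonds should stand well beyond their reactant lengths there. The forecaster expected a barrier typical of thermal extrusions.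

Three things now need checking: the height of the barrier, the lengths at the saddle point, and the look of the transition state. An energy means nothing until its terms are fixed. Here, barriers are counted from the reactant at its lowest located minimum; unless something else is named they are given in free energy (low modes after Grimme, 1 atm), in the gas phase, at ωB97M-V/def2-TZVP//B3LYP-D3(BJ)/def2-SVP.

What does the whole step cost between its two sides? The calculation gives a 34.0 kcal/mol reaction energy in free energy (low modes after Grimme, 1 atm) between the separate, relaxed molecules of the two sides at ωB97M-V/def2-TZVP//B3LYP-D3(BJ)/def2-SVP in the gas phase. That figure leaves the climb itself open. How high is it? The computed path crosses a 55.3 kcal/mol barrier in free energy (low modes after Grimme, 1 atm) above the reactant at its lowest located minimum at ωB97M-V/def2-TZVP//B3LYP-D3(BJ)/def2-SVP in the gas phase. The blind forecast of 33.0 kcal/mol for the barrier in free energy (low modes after Grimme, 1 atm) above the reactant at its lowest located minimum at ωB97M-V/def2-TZVP//B3LYP-D3(BJ)/def2-SVP in the gas phase was 22.3 kcal/mol too low.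

Is the structure at the top a genuine saddle point? It has a single imaginary frequency of 334i cm-1. Is there an intermediate to worry about on the way? Along the path the bonds change in one stage.

Then the lengths, one bond at a time. Take the bond from O9 to the methyl-bearing carbon: the optimised structure has C5-O9 at 1.36 Å at the reactant end of the path, then C5-O9 at 2.32 Å at the transition state. The forecast of 2.25 Å for C5-O9 was 0.07 Å too short, which counts as a hit. Now the bond from N3 to the carbonyl carbon: the computed path runs from N3-C4 at 1.38 Å at the reactant end of the path to N3-C4 at 1.75 Å at the transition state. The forecast of 1.95 Å for N3-C4 was 0.20 Å too long.

A length alone leaves a question open: how much bond is left? For that question, bond orders are Wiberg bond orders in the IAO basis and charges are IAO charges, at B3LYP-D3(BJ)/def2-SVP. The two breaking bonds show a C5-O9 bond order of 0.14 at the transition state and an N3-C4 bond order of 0.54. Among the bonds that persist, the saddle point carries a C5-N1 bond order of 2.22, a C4-O9 bond order of 1.60 and an N1-N3 bond order of 1.26.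

Where does the charge go at the two ends of the bond that opens at O9? The carbon end shows C5 with a charge of 0.32 e at the reactant end of the path and C5 with a charge of 0.23 e at the transition state. Its partner shows O9 with a charge of -0.30 e at the reactant end of the path and O9 with a charge of -0.50 e at the transition state.

Which bond carries the motion across the saddle point? Of the stretching of the two breaking bonds in the imaginary mode, C5-O9 makes up 63%.

How far has each bond come by that point? C5-O9 has made 87% of its change in bond order at the transition state, and N3-C4 has made 54% of its change in bond order. At the transition state, C5-O9 is further along than N3-C4. The two breaking bonds have made 70% of their change in bond order on average at the transition state, with a synchronicity of 0.76 at the transition state. The blind forecast that the transition state would be late holds: this is a late transition state.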